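Start at the reactant end of the path, before any bond has started to change, where everything is still one molecule and nothing has left it. The step as drawn runs `O=C[C@H]1C[C@H:4]2[N:8]=[N:1][C@@H:6]1[CH:7]=[N:3]2>>O=C[C@H]1C[CH:4]=[N:3][CH:7]=[CH:6]1.[N:1]#[N:8]`. As drawn, from left to right, this step is a retro-Diels-Alder loss of dinitrogen from the bicyclic adduct of an azine and an alkene.

Take the starting material, `O=C[C@H]1C[C@@H:4]2[N:3]=[CH:7][C@H:6]1[N:1]=[N:8]2`, apart bridge by bridge. The two bridgehead carbons are C4 and C6, and each carries one hydrogen. Three bridges of two atoms run between them. One is the azo unit: N8 sits on C4, N1 sits on C6, and the two nitrogens share a double bond. The second is the imine unit: C7, with one hydrogen, sits on C6, N3 sits on C4, and N3-C7 is drawn double. The third is all carbon: a methylene group on C4 and, on C6, a ring carbon that holds one hydrogen and the aldehyde group. That makes eight ring atoms and three six-membered rings, one for each pair of bridges.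

Now look at what stands around the reacting atoms. C4 has N8 and N3 as neighbours, and the methylene group is its one carbon neighbour. C6 has N1, C7 and the aldehyde-bearing carbon around it. The aldehyde group stands on that neighbour of C6, and apart from it every substituent on the cage is hydrogen.

Two bonds break: C6-N1 and N8-C4. The azo bridge leaves as `[N:1]#[N:8]`, and N1-N8 rises to a triple bond. In what stays behind, C6-C7 rises to a double bond, C4-N3 rises to a double bond, and N3-C7 drops to a single bond. No two atoms that stood apart in the cage become bonded; the remaining changes run along bonds already in place. The product, `O=C[C@@H]1[CH:6]=[CH:7][N:3]=[CH:4]C1`, keeps one six-membered ring, made of C4, N3, C7, C6, the aldehyde-bearing carbon and the methylene carbon. Its two double bonds are linked through N3, and the aldehyde group stays on its ring carbon.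

How far have C6-N1 and N8-C4 gone by the top of the path?

How far a bond has come means the share that it has made of its change in Wiberg bond order between the path's two ends; energies are electronic, at B3LYP-D3(BJ)/def2-SVP, in the gas phase, counted from the minimum at the reactant end of the path. 7.3 kcal/mol up to the saddle point, -34.4 kcal/mol from end to end of the path. At the saddle point C6-N1 measures 1.87 Å (bond order 0.55) and N8-C4 measures 1.77 Å (bond order 0.61). There the two breaking bonds have come 38% of their way on the mean; in its class, 376 steps computed alike, the median is 39% and eight of ten lie between 36% and 42%: this step lies inside that span. Halved at the median of their reaction energies, -35.3 kcal/mol, these steps show a median of 38% at the saddle points of the more downhill half and of 39% in the other half: within a point of each other: in this class the two halves do not part; this step is of the less downhill half. Its class beside two others computed alike, in the order of their median reaction energies; each gives that median and the median of how far the bonds have come at the saddle points: this step's own class, 376 steps: -35.3 kcal/mol, 39%; 66 steps of the kind a 1,3-dipolar cycloaddition of a nitrile sulfide to a carbonyl group: -23.5 kcal/mol, 32%; 117 steps of the kind a four-centre beta-elimination of a 2-substituted ethylsilane: -7.2 kcal/mol, 54%. Within 3 points of the median of this step's class: there lie eight of ten or more of its steps, and so much a next step of the class has to allow for. At the more reliable ωB97M-V/def2-TZVP the median reaction energy for the 1,3-dipolar cycloaddition of a nitrile sulfide to a carbonyl group would be about -36 kcal/mol in place of -23.5 kcal/mol.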